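`O1[CH2:4][CH:7]1[CH:8]=[N+:3]=[CH-:6]`

Two bonds have to be dealt with: C4-C6 forms and C4-C7 breaks. That is what the drawn structures demand, and it is worth checking against them. The reactant `O1[CH2:4][CH:7]1[CH:8]=[N+:3]=[CH-:6]` carries a three-membered ring of one oxygen, C4 and C7. On C7 hangs a chain of C8, N3 and C6, with a formal positive charge on N3 and a formal negative charge on C6. The product `O1[CH2:4][CH:6]=[N:3][CH:8]=[CH:7]1` is a six-membered ring and bears no formal charges. In it C4 has left C7 and is joined to C6, while the oxygen still holds both C4 and C7. The methylene group thus moves from one end of the chain to the other. C7-C8 rises to a double bond, and C8-N3 drops to a single bond. At the saddle point the reacting atoms form a ring of five atoms: C4, C7, C8, N3 and C6.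

What has to be known next? How high is the climb to that saddle point? And how does the figure move once the level is changed while the structures stay as they are? A barrier means nothing until its convention is fixed. Let it be stated once: what follows is electronic energy at B3LYP-D3(BJ)/def2-SVP in the gas phase wherever nothing else is named, with each barrier counted from the minimum at the reactant end of the path. The structures of the saddle point and of the minima on both sides were optimised at that level; the other levels are single points on them.

On its own structures, the step has a barrier of 40.0 kcal/mol in electronic energy above the minimum at the reactant end of the path at B3LYP-D3(BJ)/def2-SVP in the gas phase. What remains of it at the next level? Here the calculation finds a barrier of 40.8 kcal/mol in electronic energy above the minimum at the reactant end of the path at B3LYP/def2-SVP//B3LYP-D3(BJ)/def2-SVP in the gas phase. Next in the series comes a barrier of 42.4 kcal/mol in electronic energy above the minimum at the reactant end of the path at M06-2X/def2-TZVP//B3LYP-D3(BJ)/def2-SVP in the gas phase. The fourth level yields a barrier of 40.3 kcal/mol in electronic energy above the minimum at the reactant end of the path at ωB97M-V/def2-TZVP//B3LYP-D3(BJ)/def2-SVP in the gas phase.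

A sceptic also asks where the path ends. The computed starting value is a reaction energy of -53.8 kcal/mol in electronic energy between the minima at the two ends of the path at B3LYP-D3(BJ)/def2-SVP in the gas phase. The second level returns a reaction energy of -52.5 kcal/mol in electronic energy between the minima at the two ends of the path at B3LYP/def2-SVP//B3LYP-D3(BJ)/def2-SVP in the gas phase. Then comes a reaction energy of -52.7 kcal/mol in electronic energy between the minima at the two ends of the path at M06-2X/def2-TZVP//B3LYP-D3(BJ)/def2-SVP in the gas phase. The series closes with a reaction energy of -55.3 kcal/mol in electronic energy between the minima at the two ends of the path at ωB97M-V/def2-TZVP//B3LYP-D3(BJ)/def2-SVP in the gas phase.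

Now the shifts of the barrier, each against the level of the geometry, in the same order. Going from B3LYP-D3(BJ)/def2-SVP to B3LYP/def2-SVP//B3LYP-D3(BJ)/def2-SVP, in electronic energy in the gas phase, moves the barrier, counted from the minimum at the reactant end of the path, by 0.9 kcal/mol, which counts as about the same. Going from B3LYP-D3(BJ)/def2-SVP to M06-2X/def2-TZVP//B3LYP-D3(BJ)/def2-SVP, in electronic energy in the gas phase, raises the barrier, counted from the minimum at the reactant end of the path, by 2.4 kcal/mol. Going from B3LYP-D3(BJ)/def2-SVP to ωB97M-V/def2-TZVP//B3LYP-D3(BJ)/def2-SVP, in electronic energy in the gas phase, moves the barrier, counted from the minimum at the reactant end of the path, by 0.3 kcal/mol, which counts as about the same.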